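What sits on the reacting atoms, before any number is asked for? The drawing is the only evidence so far: `O=[C:4]=[C:1](Cl)Cl.C[C:8]#[C:7]C#N>>C[C:8]1=[C:7](C#N)[C:4](=O)[C:1]1(Cl)Cl`. On the left, C1 carries two chlorine atoms and is double-bonded to C4, and C4 in turn is double-bonded to an oxygen atom. In the alkyne, C8 carries a methyl group, C7 carries a cyano group, and C7-C8 is drawn as a triple bond. As drawn, from left to right, this step is a [2+2] cycloaddition of a ketene with an alkyne to a cyclobutenone. Two bonds form, C1-C8 and C4-C7. C1-C4 drops to a single bond, and C7-C8 is drawn as a double bond on the right. The ring drawn on the right has four members.

What has to be known next? How high does the path climb between these two ends? Does that height stay put when the method changes and the structures do not? Does it move once a surrounding medium enters? A height quoted with its conditions left out settles none of these questions, so the conditions come first. Energies are given in electronic energy at ωB97M-V/def2-TZVP//B3LYP-D3(BJ)/def2-SVP in the gas phase and a barrier is counted from the separated molecules, unless something else is named. On those terms, the calculation arrives at a 24.1 kcal/mol barrier at ωB97M-V/def2-TZVP//B3LYP-D3(BJ)/def2-SVP in the gas phase, in electronic energy, above the separated molecules.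

One value from one method is still only one value. What do other methods return for identical geometries? One set of structures, the saddle point and the minima on both sides as optimised at B3LYP-D3(BJ)/def2-SVP, gives a barrier in electronic energy above the separated molecules in the gas phase of 17.8 kcal/mol at B3LYP-D3(BJ)/def2-SVP, 16.9 kcal/mol at B3LYP-D3(BJ)/6-31G(d), 15.0 kcal/mol at PBE0-D3(BJ)/def2-SVP, 24.9 kcal/mol at ωB97X-D/def2-TZVP and 24.1 kcal/mol at ωB97M-V/def2-TZVP. That makes five values for one saddle point. Each needs a reference before it can be compared, and the obvious candidate is the level at which the structures were optimised. With B3LYP-D3(BJ)/def2-SVP as the reference, B3LYP-D3(BJ)/6-31G(d)//B3LYP-D3(BJ)/def2-SVP moves the barrier, counted from the separated molecules, by no more than 0.9 kcal/mol, in electronic energy in the gas phase: the two values count as about the same. Next, with B3LYP-D3(BJ)/def2-SVP as the reference, PBE0-D3(BJ)/def2-SVP//B3LYP-D3(BJ)/def2-SVP gives a barrier, counted from the separated molecules, that is 2.8 kcal/mol lower, in electronic energy in the gas phase. Then, with B3LYP-D3(BJ)/def2-SVP as the reference, ωB97X-D/def2-TZVP//B3LYP-D3(BJ)/def2-SVP gives a barrier, counted from the separated molecules, that is 7.1 kcal/mol higher, in electronic energy in the gas phase.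

So far the molecules have had nothing around them. What does a surrounding continuum do to the count, with the reference left as it was? Take one medium first: at B3LYP-D3(BJ)/def2-SVP, in electronic energy, a conductor-like polarizable continuum model of toluene in place of the gas phase lowers the barrier, counted from the separated molecules, by 1.5 kcal/mol. Beside that, at B3LYP-D3(BJ)/def2-SVP, in electronic energy, the SMD (solvation model based on density) continuum model of toluene in place of the gas phase lowers the barrier, counted from the separated molecules, by 1.3 kcal/mol. Then comes a second medium: at B3LYP-D3(BJ)/def2-SVP, in electronic energy, a conductor-like polarizable continuum model of acetonitrile in place of the gas phase lowers the barrier, counted from the separated molecules, by 2.9 kcal/mol. Beside that, at B3LYP-D3(BJ)/def2-SVP, in electronic energy, the SMD (solvation model based on density) continuum model of acetonitrile in place of the gas phase lowers the barrier, counted from the separated molecules, by 3.7 kcal/mol.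

One question is left: where does the step lead once the saddle point is passed? The path ends with a -48.1 kcal/mol reaction energy at B3LYP-D3(BJ)/def2-SVP in the gas phase, in electronic energy, between the minima at the two ends of the path. The calculation also has a -50.2 kcal/mol reaction energy at ωB97M-V/def2-TZVP//B3LYP-D3(BJ)/def2-SVP in the gas phase, in electronic energy, between the minima at the two ends of the path.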